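`CC(C)/[CH:3]=[S+:9]/[O-:7].CO[C:6](C)=[CH2:5]`

Both reactions use the same dipole, `CC(C)/[CH:3]=[S+:9]/[O-:7]`, in which C3 bears the isopropyl group and a double bond to S9, and S9 carries O7. The two alkene partners also share their core: a terminal methylene C5 doubly bonded to C6, and a methyl group on C6. The reaction has the same outline in both cases, drawn here for the methoxy member: `CC(C)/[CH:3]=[S+:9]/[O-:7].CO[C:6](C)=[CH2:5]>>CO[C@:6]1(C)[O:7][S:9][C@H:3](C(C)C)[CH2:5]1`. Two bonds form, C3-C5 and O7-C6, while C5-C6 drops to a single bond and C3-S9 drops to a single bond. A five-membered ring results, with S9 between C3 and O7 and with C5 between C3 and C6.

One group differs. The remaining substituent on C6 is methoxy in `[CH2:5]=[C:6](C)OC` and 2-furyl in `[CH2:5]=[C:6](C)c1ccco1`. The varied group stands directly on an atom that gains a bond, the carbon at which O7-C6 forms, and C6 is itself bonded to C5, one end of the other new bond. What does this exchange at C6 do to the barrier? Does its effect reach both new bonds at the transition state, or one of them? And where does each reaction end?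

For the energies that now enter, unless something else is named, an energy here is an electronic energy at ωB97M-V/def2-TZVP on geometries from B3LYP-D3(BJ)/def2-SVP in the gas phase and a barrier is counted from the separated molecules. In the calculation, going from the methoxy member to the 2-furyl member lowers the barrier in electronic energy above the separated molecules at ωB97M-V/def2-TZVP//B3LYP-D3(BJ)/def2-SVP in the gas phase by 2.7 kcal/mol, from 15.5 kcal/mol to 12.8 kcal/mol.

Each transition state deserves a look of its own. Both hold the reacting atoms in a ring of five, and both are exo. Endo and exo go by the alkene's methyl group here, and not by its ether or aryl group. For the progress of the bonds, by bond order is meant the Wiberg bond order in the IAO basis, at B3LYP-D3(BJ)/def2-SVP. The transition state is early in both members.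

The varied group stands on C6, and the bond to inspect next is O7-C6. How long is this contact at each saddle point? O7-C6 at the transition state of the methoxy member, 2.60 Å, is shorter than that bond at the transition state of the 2-furyl member, 2.84 Å. Then comes C3-C5, the bond between the two carbon ends. The two members are about the same in the C3-C5 distance and the mean share of their change in bond order that the two forming bonds have made, all at the transition state. Which of the two new bonds has come further inside each member? At the transition state of the methoxy member, C3-C5 is further along than O7-C6, and at the transition state of the 2-furyl member, O7-C6 is less advanced than C3-C5. How evenly do the two bonds change? The synchronicity at the transition state of the 2-furyl member, 0.40, is smaller than that at the transition state of the methoxy member, 0.55.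

The path ends at the ring products, `CO[C@@:6]1(C)[CH2:5][C@@H:3](C(C)C)[S:9][O:7]1` and `CC(C)[C@H:3]1[CH2:5][C@@:6](C)(c2ccco2)[O:7][S:9]1`, each carrying its varied group on C6 beside the methyl group. For the energy of the whole step, the reaction energy in electronic energy between the separate, relaxed molecules of the two sides at ωB97M-V/def2-TZVP//B3LYP-D3(BJ)/def2-SVP in the gas phase for the 2-furyl member, -34.0 kcal/mol, is higher than that for the methoxy member, -38.9 kcal/mol. The calculation also offers the barrier from the geometry optimisation itself: the barrier in electronic energy above the separated molecules at B3LYP-D3(BJ)/def2-SVP in the gas phase for the methoxy member, 3.7 kcal/mol, is higher than that for the 2-furyl member, 1.5 kcal/mol.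

And the O7-C6 distance at the transition state: does it go with the barrier in this pair?

In this pair the lower barrier in electronic energy above the separated molecules at ωB97M-V/def2-TZVP//B3LYP-D3(BJ)/def2-SVP in the gas phase goes with the longer O7-C6 distance at the transition state.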